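`C#CC[CH2:6][NH:4][CH:8]=[O:7]`

Look at four atoms: C6, N4, C8 and O7. At the saddle point of this step the reacting atoms form a ring of four atoms, and every bond that changes lies in it. The whole step is `C#CC[CH2:6][NH:4][CH:8]=[O:7]>>[H]/[N:4]=[CH:8]/[O:7][CH2:6]CC#C`.

Read the reactant `C#CC[CH2:6][NH:4][CH:8]=[O:7]` as drawn. N4 carries a hydrogen, the methylene carbon C6 of the butynyl chain, and the formyl carbon C8. C8 is doubly bonded to O7. Now read the product `[H]/[N:4]=[CH:8]/[O:7][CH2:6]CC#C`. Where has the chain gone? It hangs on oxygen. O7-C6 forms and N4-C6 breaks. The methylene carbon passes from nitrogen to oxygen across C8. And the two bonds that remain in the ring? C8-N4 rises to a double bond, and O7-C8 drops to a single bond. The alkyne end of the chain and the hydrogen on N4 are drawn the same on both sides.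

At which level were the saddle point and the minima on both sides found? At B3LYP-D3(BJ)/def2-SVP, in the gas phase; each other level is a single point on those structures. Before any energy you need the convention: unless something else is named, an energy here is an electronic energy at B3LYP-D3(BJ)/def2-SVP in the gas phase, and a barrier is counted from the minimum at the reactant end of the path.

Here are the open questions. What does the dispersion term do to this barrier? What does going to another level do to it? How high is the barrier at each level?

Take the dispersion term to begin with: at B3LYP-D3(BJ)/def2-SVP, in electronic energy, the D3(BJ) dispersion term moves the barrier, counted from the minimum at the reactant end of the path, by 0.7 kcal/mol, which counts as about the same. Next, the other level of the set: set against B3LYP-D3(BJ)/def2-SVP, M06-2X/def2-TZVP//B3LYP-D3(BJ)/def2-SVP raises the barrier, counted from the minimum at the reactant end of the path, by 4.8 kcal/mol, both in electronic energy in the gas phase.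

Now you can take the barriers themselves, in the same order of levels. To begin, the calculation gives a barrier of 73.7 kcal/mol in electronic energy above the minimum at the reactant end of the path at B3LYP-D3(BJ)/def2-SVP in the gas phase. Next in the row you meet a barrier of 74.4 kcal/mol in electronic energy above the minimum at the reactant end of the path at B3LYP/def2-SVP//B3LYP-D3(BJ)/def2-SVP in the gas phase. The remaining single point yields a barrier of 78.5 kcal/mol in electronic energy above the minimum at the reactant end of the path at M06-2X/def2-TZVP//B3LYP-D3(BJ)/def2-SVP in the gas phase.

And where does the product end of the path lie? In the same order once again, you find a reaction energy in electronic energy between the minima at the two ends of the path at B3LYP-D3(BJ)/def2-SVP in the gas phase that comes to 20.0 kcal/mol. Then comes a reaction energy in electronic energy between the minima at the two ends of the path at B3LYP/def2-SVP//B3LYP-D3(BJ)/def2-SVP in the gas phase that comes to 19.1 kcal/mol. The remaining single point has a reaction energy in electronic energy between the minima at the two ends of the path at M06-2X/def2-TZVP//B3LYP-D3(BJ)/def2-SVP in the gas phase that comes to 16.6 kcal/mol.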